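`Cl[C:5]#[N+:3][O-:6].C=CC(=O)OC[CH:2]=[CH2:4]`

Here are the bonds to make and to break: C5-C4 and O6-C2 are to be made, while C5-N3 and C4-C2 each give up one bond without their atoms parting, all in `Cl[C:5]#[N+:3][O-:6].C=CC(=O)OC[CH:2]=[CH2:4]>>C=CC(=O)OC[C@H:2]1[O:6][N:3]=[C:5](Cl)[CH2:4]1`. The step drawn here, read from left to right, is a 1,3-dipolar cycloaddition of a nitrile oxide to an alkene.

What is each molecule? The one on the left, `[O-:6][N+:3]#[C:5]Cl`, is a nitrile oxide of four heavy atoms: chlorine on C5, C5 triple-bonded to N3, and N3 bonded to O6. N3 carries the formal plus charge and O6 the formal minus charge, and the reacting chain has C5 and O6 as its ends. The other molecule, `[CH2:4]=[CH:2]COC(=O)C=C`, is allyl acrylate, an ester with two carbon-carbon double bonds. Which of them reacts? The labels tell you: the allyl one, between C2 and C4. C4 is a terminal methylene carbon with two hydrogens. C2 bears one hydrogen and the methylene group that links it to the ester oxygen. The acrylate double bond at the other side of the ester carries no labels and stands unchanged on both sides of the arrow.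

Now pair the ends. C5 meets C4, and the C5-C4 bond forms; O6 meets C2, and the O6-C2 bond forms. C4-C2 drops to a single bond, and C5-N3 goes from triple to double.

What do you have at the end? The product, `C=CC(=O)OC[C@@H:2]1[CH2:4][C:5](Cl)=[N:3][O:6]1`, holds a new five-membered ring of C2, O6, N3, C5 and C4. C5 keeps its chlorine and carries the double bond to N3, C4 is a ring methylene, and C2, still bearing the side chain with the acrylate ester, is now a stereocentre.

The geometries come from B3LYP-D3(BJ)/def2-SVP; the barriers, electronic energies in the gas phase, count from the complex of the two partners. Counted from the separated molecules this step's barrier at B3LYP-D3(BJ)/def2-SVP is 1.9 kcal/mol: the two first bind to a complex 7.7 kcal/mol below them, and it is from that complex that the climb to the saddle point starts; so the barriers here count from it. Keep basis-set superposition in mind: with a double-zeta basis, partners that sit close use each other's basis functions, so the complex and the saddle point both come out a few kcal/mol too low relative to the separated molecules. The barrier of this step: 9.6 kcal/mol at B3LYP-D3(BJ)/def2-SVP; 10.6 kcal/mol at B3LYP-D3(BJ)/def2-TZVP; the move, +1.0 kcal/mol. Among the 1,474 steps of its class computed alike the median move is +0.7 kcal/mol; between +0.1 kcal/mol and +1.2 kcal/mol lie eight of ten: this step lies inside that span. The barrier at B3LYP-D3(BJ)/def2-SVP with the class's median added came within 0.6 kcal/mol of the barrier at B3LYP-D3(BJ)/def2-TZVP in eight of ten or more of these steps: allow for as much on a next step of the class. This step's own sum, 10.3 kcal/mol, misses its barrier at B3LYP-D3(BJ)/def2-TZVP by 0.3 kcal/mol: within the allowance; without the median added the miss is 1.0 kcal/mol; this step is one of the 1,474 steps counted.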